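What happens to the bonds in this step, and how far apart do its two computed barriers lie?

Let us begin with the groups on and next to the reacting atoms, as drawn here: `CO[C:8](=O)[C@:6]1(C)[CH:3]=[CH:7][CH:9]=[C:1]1C(F)(F)F>>CO[C:8](=O)[C@:1]1(C(F)(F)F)[C:6](C)=[CH:3][CH:7]=[CH:9]1`. The step drawn here, read from left to right, is a [1,5]-sigmatropic shift of an acyl group around a cyclopentadiene ring.

The reactant has a ring of five carbon atoms, which run C6, C3, C7, C9, C1 around it. C6 is the ring atom with four single bonds. Beyond its two ring neighbours, C3 and C1, it bears a methyl group and the ester group, which is attached through its carbonyl carbon, C8. Next to it, C1 bears the trifluoromethyl group and is doubly bonded to C9. C3, C7 and C9 each carry one hydrogen. The two ring double bonds are C7-C3 and C1-C9, and the single bond C9-C7 links them.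

Now take the bonds one at a time. C8-C6 breaks, and the new bond C8-C1 forms, so the ester group moves to the neighbouring ring atom. The methyl group stays on C6, and the trifluoromethyl group stays on C1. Within the ring, C1-C9 drops to a single bond, and C7-C3 drops to a single bond. C6-C3 rises to a double bond, and C9-C7 rises to a double bond.

In the product, `CO[C:8](=O)[C@@:1]1(C(F)(F)F)[CH:9]=[CH:7][CH:3]=[C:6]1C`, C1 is the ring atom with four single bonds, and it bears both the ester group and the trifluoromethyl group. C6 now bears the methyl group on a ring double bond.

Electronic energies in the gas phase, barriers from the reactant at its lowest located minimum; both levels on geometries from B3LYP-D3(BJ)/def2-SVP.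

At B3LYP-D3(BJ)/def2-SVP this step's barrier is 33.1 kcal/mol, at ωB97M-V/def2-TZVP 35.3 kcal/mol: a move by +2.2 kcal/mol.

Of its class 60 steps are computed alike: for them that move has a median of +2.2 kcal/mol, and eight of ten lie between 0.0 kcal/mol and +3.2 kcal/mol: this step lies inside that span.

What to allow for on a next step of this class computed alike: 2.2 kcal/mol around the barrier at B3LYP-D3(BJ)/def2-SVP with the class's median added, as in eight of ten or more of these steps.

Tried on this step: 35.3 kcal/mol expected, 35.3 kcal/mol found at ωB97M-V/def2-TZVP: off by 0.0 kcal/mol, inside the allowance.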